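`CC[S@@:4](=O)[O:8][CH2:6][C:7]#[C:2]c1ccccc1OC`

The bond to make is C2-S4 and the bond to break is C6-O8, in the reaction drawn as `CC[S@@:4](=O)[O:8][CH2:6][C:7]#[C:2]c1ccccc1OC>>CC[S:4](=O)(=[O:8])[C:2](c1ccccc1OC)=[C:7]=[CH2:6]`. The step drawn here, read from left to right, is a [2,3] rearrangement of a propargyl sulfinate to an allenyl sulfone.

On the left stands `CC[S@@:4](=O)[O:8][CH2:6][C:7]#[C:2]c1ccccc1OC`. Its sulfur, S4, carries an ethyl group, a terminal oxygen and O8, and the drawing gives this sulfur a defined configuration. O8 links S4 to the methylene carbon C6. C6 is bonded to C7, and C7 is joined to C2 by a triple bond. C2 carries a benzene ring, and the ring carbon next to the point of attachment bears a methoxy group.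

For the change, start at the oxygen: C6-O8 breaks, which takes the methylene carbon off O8, and O8-S4 rises to a double bond. S4 then needs a new carbon partner, and it finds one at the other end of the three-carbon chain, where C2-S4 forms. Along that chain, C2-C7 drops to a double bond and C7-C6 rises to a double bond. At the saddle point, the reacting atoms S4, O8, C6, C7 and C2 form a ring of five atoms.

On the right stands `[CH2:6]=[C:7]=[C:2](c1ccccc1OC)[S:4](=O)(=[O:8])CC`. Its S4 is a sulfone sulfur bearing two terminal oxygens, and its new allene unit runs from C2, which bears that sulfur and the aryl ring, through C7 to a methylene end at C6.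

On geometries from B3LYP-D3(BJ)/def2-SVP throughout: electronic energies in the gas phase, with barriers from the reactant at its lowest located minimum. From B3LYP-D3(BJ)/def2-SVP to B3LYP-D3(BJ)/def2-TZVP this step's barrier goes from 33.7 kcal/mol to 27.6 kcal/mol: by -6.1 kcal/mol. Computed alike, 85 steps of its class show a median move of -6.2 kcal/mol; eight of ten moves range from -7.2 kcal/mol to -5.6 kcal/mol: this step lies inside that span. For a next step computed alike, put the B3LYP-D3(BJ)/def2-TZVP barrier at the B3LYP-D3(BJ)/def2-SVP barrier plus the class's median, allowance 1.0 kcal/mol: among the steps counted the allowance covered eight of ten or more. With no median added, this step's two barriers, 33.7 kcal/mol and 27.6 kcal/mol, are 6.1 kcal/mol apart; the sum with the median is 27.5 kcal/mol, 0.1 kcal/mol the distance left: within the allowance. This step belongs to the 85 steps counted.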